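The forecaster saw the two drawn structures, `CC1=CNC(=O)C1` and `C[C@@H]1C=[NH+]C([O-])=C1`, the list of bonds that change, and the method to be used. It saw no energy, no length and no geometry from the calculation.

What do the drawings show? The reaction is `C[C:1]1=[CH:8][NH:2][C:3](=O)[CH2:6]1>>C[C@@H:1]1[CH:8]=[NH+:2][C:3]([O-])=[CH:6]1`. The hydrogen H6 sits on the ring carbon C6, next to the carbonyl carbon C3, and it ends on the neighbouring ring carbon C1, which bears the methyl group. C6-H6 breaks and C1-H6 forms. C1-C8 drops to a single bond and C8-N2 rises to a double bond, while C3-C6 rises to a double bond and the bond from C3 to oxygen drops to a single bond. The product is drawn with a positive formal charge on N2 and a negative one on the oxygen at C3. The reacting atoms C1, C6 and H6 close a ring of three.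

How high should the climb be? The forecaster reasoned that no acid or base helps the hydrogen across. It pictured the hydrogen bridging both carbons in a poorly bonded three-centre arrangement. The forecaster argued that such an unassisted shift should be costly in itself. It also expected the product, with its separated charges and no solvent around it, to lie well above the neutral reactant. The forecaster concluded that the barrier would be very high.

Where should the transition state lie? The forecaster inferred that a step with so costly a product should have a transition state that looks like that product. It expected the hydrogen to stand somewhat closer to C1 than to C6 there, and it expected the ring to be largely on its way to the new bonding pattern.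

What does the geometry look like? The calculation finds a saddle point with a single imaginary frequency of 1148i cm-1. At that point C6-H6 at the transition state, 1.49 Å, is longer than C1-H6, 1.20 Å. For reference, the calculation gives C6-H6 at 1.10 Å at the reactant end of the path and C1-H6 at 1.12 Å at the product end of the path.

How far have the bonds changed? A convention is needed here: by bond order is meant the Wiberg bond order in the IAO basis, by charge the IAO charge, at B3LYP-D3(BJ)/def2-SVP. On that scale the calculation gives a bond order of 0.58 for C1-H6 at the transition state and a bond order of 0.28 for C6-H6. Expressed as progress, on average the two forming and breaking bonds stand at 68% of their change in bond order. As for the course of the path, along the path the bonds change in one stage. The moving hydrogen carries a charge of 0.16 e on H6 at the reactant end of the path and a charge of 0.27 e on H6 at the transition state.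

What do the energies come to? The convention is this: unless something else is named, an energy here is an electronic energy at ωB97M-V/def2-TZVP on geometries from B3LYP-D3(BJ)/def2-SVP in the gas phase, and a barrier is counted from the minimum at the reactant end of the path. Across the three methods, the same saddle point gives a barrier in electronic energy above the minimum at the reactant end of the path in the gas phase of 52.9 kcal/mol at B3LYP-D3(BJ)/def2-SVP, 53.7 kcal/mol at M06-2X/def2-TZVP and 54.6 kcal/mol at ωB97M-V/def2-TZVP. For the whole step the calculation gives a reaction energy of 37.7 kcal/mol in electronic energy between the minima at the two ends of the path at ωB97M-V/def2-TZVP//B3LYP-D3(BJ)/def2-SVP in the gas phase.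

Now the guesses, one at a time. On the height of the climb: the blind forecast of 58.0 kcal/mol for the barrier in electronic energy above the minimum at the reactant end of the path at ωB97M-V/def2-TZVP//B3LYP-D3(BJ)/def2-SVP in the gas phase came out 3.4 kcal/mol too high.

On the forming bond: the blind forecast of 1.33 Å for C1-H6 at the transition state came out 0.13 Å too long, which counts as a hit.

On the breaking bond: the forecast of 1.40 Å for C6-H6 came out 0.09 Å too short, which counts as a hit.

On the place of the saddle point along the path: the blind forecast that the transition state would be late holds: the transition state is late.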